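Start with the ring of atoms in which the bonds change, and read it off the reaction as drawn: `[CH2:1]=[CH:2][CH:8]=[CH2:4].CN(C)C(=O)[C:7]#[C:6]C(F)(F)F>>CN(C)C(=O)[C:7]1=[C:6](C(F)(F)F)[CH2:4][CH:8]=[CH:2][CH2:1]1`. At the saddle point the reacting atoms form a ring of six atoms: C1, C2, C8, C4, C6 and C7. What do the structures tell you? C1 and C4 are the two methylene ends of the left-hand molecule. C7 carries the dimethylamide group, C6 carries the trifluoromethyl group, and a triple bond joins the two. Which bonds must form? Two of them: C1-C7 and C4-C6. Within the chain of four carbons, C1-C2 drops to a single bond, C8-C4 drops to a single bond, and C2-C8 rises to a double bond. C7-C6, triple on the left, is double on the right.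

As drawn, from left to right, this step is a Diels-Alder reaction with an alkyne as the dienophile. Turning an acyl group about its bond to the alkyne carbon can give more than one saddle point, and only one of them is given here, so its barrier is not shown to be the lowest; a check of eight reactions of amide, aldehyde, trifluoromethyl ketone and diester alkynes (b3lyp-d3bj with def2-svp, up to five starts each) found two to four, the two lowest about the same in height on six, close on two.

Now to the one saddle point at hand. It was optimised at B3LYP-D3(BJ)/def2-SVP, as were the minima on both sides, and every other level is a single point on those geometries. How high is the barrier at the geometry's own level, and what separates the two sides? What does each further level give, and by how much does it differ? Here the level is B3LYP-D3(BJ)/def2-SVP in the gas phase, energies are told in electronic energy and a barrier is measured from the separated molecules, save where something else is named. The calculation finds a barrier of 8.4 kcal/mol above the separated molecules, in electronic energy at B3LYP-D3(BJ)/def2-SVP in the gas phase. Beside it stands a reaction energy that comes to -72.6 kcal/mol between the separate, relaxed molecules of the two sides, in electronic energy at B3LYP-D3(BJ)/def2-SVP in the gas phase.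

What is left when you drop the dispersion term? What remains is a barrier of 18.4 kcal/mol above the separated molecules, in electronic energy at B3LYP/def2-SVP//B3LYP-D3(BJ)/def2-SVP in the gas phase. Beside that barrier stands a reaction energy that comes to -62.2 kcal/mol between the separate, relaxed molecules of the two sides, in electronic energy at B3LYP/def2-SVP//B3LYP-D3(BJ)/def2-SVP in the gas phase. At B3LYP-D3(BJ)/def2-SVP, in electronic energy, the D3(BJ) dispersion term lowers the barrier, counted from the separated molecules, by 10.0 kcal/mol.

Now comes a second functional, with two basis sets, taken one after the other. With the first basis set you get a barrier of 13.7 kcal/mol above the separated molecules, in electronic energy at ωB97X-D/6-311+G(d,p)//B3LYP-D3(BJ)/def2-SVP in the gas phase. Next to it comes a reaction energy that comes to -72.3 kcal/mol between the separate, relaxed molecules of the two sides, in electronic energy at ωB97X-D/6-311+G(d,p)//B3LYP-D3(BJ)/def2-SVP in the gas phase. Set against B3LYP-D3(BJ)/def2-SVP, ωB97X-D/6-311+G(d,p)//B3LYP-D3(BJ)/def2-SVP raises the barrier, counted from the separated molecules, by 5.3 kcal/mol; both barriers are in electronic energy in the gas phase.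

And the second basis set? There you have a barrier of 15.5 kcal/mol above the separated molecules, in electronic energy at ωB97X-D/def2-TZVP//B3LYP-D3(BJ)/def2-SVP in the gas phase. Next to it comes a reaction energy that comes to -70.0 kcal/mol between the separate, relaxed molecules of the two sides, in electronic energy at ωB97X-D/def2-TZVP//B3LYP-D3(BJ)/def2-SVP in the gas phase. Set against B3LYP-D3(BJ)/def2-SVP, ωB97X-D/def2-TZVP//B3LYP-D3(BJ)/def2-SVP raises the barrier, counted from the separated molecules, by 7.1 kcal/mol; both barriers are in electronic energy in the gas phase.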